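The bonds that have to be made and broken carry their atom labels in the reaction as drawn: `O=[c:4]1[o:6][n:3][c:1](-[c:2]2ccc(-c3ccccc3)o2)[o:8]1>>O=[C:4]=[O:6].c1ccc(-c2cc[c:2]([N:3]=[C:1]=[O:8])o2)cc1`. The step drawn here, read from left to right, is a loss of carbon dioxide from a dioxazolone to an isocyanate (the Lossen type). C2-N3 is the one new bond on the product side, and C2-C1, N3-O6 and C4-O8 are gone. The reactant `O=[c:4]1[o:6][n:3][c:1](-[c:2]2ccc(-c3ccccc3)o2)[o:8]1` is a single molecule with three rings: a five-membered dioxazolone ring, a furan ring and a phenyl ring. The dioxazolone ring is made of C1, N3, O6, C4 and O8: O6 links N3 to C4, and O8 links C4 to C1. C4 also carries a carbonyl oxygen outside the ring. C1 bears the furan ring through C2, a furan carbon bonded to the furan oxygen, and the phenyl group stands on the other carbon next to that oxygen. N3 has two neighbours in the reactant, C1 and O6, and bears no substituent. No hydrogen sits on any of the labelled atoms. The product side holds two separate molecules. `O=[C:4]=[O:6]` is carbon dioxide, built from C4, O6 and the carbonyl oxygen of C4, and O6-C4 rises to a double bond. `[O:8]=[C:1]=[N:3][c:2]1ccc(-c2ccccc2)o1` is the isocyanate: C2 passes from C1 to N3, N3 now stands on the furan ring, and C1 lies between N3 and O8 with no further substituent. C1-O8 rises to a double bond. One set of geometries, optimised at B3LYP-D3(BJ)/def2-SVP, serves both levels; reaction energies are differences between the separate, relaxed molecules of the two sides; the energies are electronic, in the gas phase. This step's reaction energy is -41.1 kcal/mol at M06-2X/def2-TZVP and -39.6 kcal/mol at ωB97M-V/def2-TZVP; that is a shift of +1.5 kcal/mol. Among the 256 steps counted for this class, the median shift is +1.6 kcal/mol and eight of ten fall between +1.4 kcal/mol and +1.9 kcal/mol; among those counted, this step lies inside that span. For a further step of this class, the class's rule gives that step's reaction energy at ωB97M-V/def2-TZVP as the one at M06-2X/def2-TZVP plus 1.6 kcal/mol, usually to within 0.3 kcal/mol, as far as that span reaches from the median; the margin tells how well the one level can stand in for the other in this class, not how accurate either is. This step by the rule: -41.1 kcal/mol plus 1.6 kcal/mol comes to -39.5 kcal/mol; the calculation at ωB97M-V/def2-TZVP has -39.6 kcal/mol, 0.1 kcal/mol away, inside the margin.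

How often such an estimate holds was counted on some computed cases of the class; for further cases it may hold less often.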